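The question: for the step `FC(F)(F)[C:5]#[N+:1][O-:8].C[C:9](C)=[CH:3]c1ncco1>>C[C:9]1(C)[O:8][N:1]=[C:5](C(F)(F)F)[C@H:3]1c1ncco1`, written here for its oxazol-2-yl member, what are the barriers when the group on C3 is varied across four members, and which other quantity changes from member to member along with them?

Two bonds have to be made, C5-C3 and O8-C9, and as drawn none breaks. C3-C9 drops to a single bond. C5-N1 is drawn triple in `[O-:8][N+:1]#[C:5]C(F)(F)F` and double in `C[C:9]1(C)[O:8][N:1]=[C:5](C(F)(F)F)[C@H:3]1c1ncco1`. Atoms C5, N1 and O8 come from `[O-:8][N+:1]#[C:5]C(F)(F)F`, which bears a trifluoromethyl group on C5, a positive formal charge on N1 and a negative formal charge on O8. Atoms C3 and C9 come from the second molecule, where C9 carries two methyl groups and C3 carries one hydrogen and the group that varies. In the drawn product these five atoms stand in a ring of five, with O8 bonded to both N1 and C9, and no formal charges remain. In all four members the reacting atoms form a ring of five atoms at the transition state.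

The members differ only in the group on C3, and that group sits directly on a reacting atom, the one that takes up the new bond to C5. In the oxazol-2-yl member, `C[C:9](C)=[CH:3]c1ncco1`, C3 is bonded to a carbon of a five-membered ring holding one oxygen and one nitrogen, and that carbon stands between the two. In the 3-furyl member, `C[C:9](C)=[CH:3]c1ccoc1`, C3 is again bonded to a carbon of a five-membered ring, this one with a single oxygen that is not a neighbour of the attached carbon. In the trifluoroacetyl member, `C[C:9](C)=[CH:3]C(=O)C(F)(F)F`, C3 is bonded to a carbonyl carbon that bears a trifluoromethyl group of its own. In the methoxycarbonyloxy member, `COC(=O)O[CH:3]=[C:9](C)C`, C3 is bonded to an oxygen, and the carbonyl group stands one atom beyond it, with a methoxy group on its carbon. By the atom bonded to C3, the members fall into two groups: carbon in three of them, oxygen in one. Within the carbon group, two members bring a ring and one brings a carbonyl group.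

How high are the barriers, and do these groups tell the members apart? The level is ωB97M-V/def2-TZVP//B3LYP-D3(BJ)/def2-SVP in the gas phase, the energies are given in electronic energy and a barrier is counted from the separated molecules, unless something else is named. Start with one ring and the carbonyl group: the barrier in electronic energy above the separated molecules at ωB97M-V/def2-TZVP//B3LYP-D3(BJ)/def2-SVP in the gas phase for the oxazol-2-yl member, 11.8 kcal/mol, and that for the trifluoroacetyl member, 11.8 kcal/mol, are about the same. The remaining pair sets the oxygen-bonded member beside the other ring: the barrier in electronic energy above the separated molecules at ωB97M-V/def2-TZVP//B3LYP-D3(BJ)/def2-SVP in the gas phase for the 3-furyl member, 11.6 kcal/mol, is lower than that for the methoxycarbonyloxy member, 12.7 kcal/mol. The spread comes out as a range of 1.1 kcal/mol between the lowest and the highest value of the barrier in electronic energy above the separated molecules at ωB97M-V/def2-TZVP//B3LYP-D3(BJ)/def2-SVP in the gas phase in the series.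

Which other quantity changes from member to member? What of the reaction energy? In rising order of the reaction energy in electronic energy between the separate, relaxed molecules of the two sides at ωB97M-V/def2-TZVP//B3LYP-D3(BJ)/def2-SVP in the gas phase: the 3-furyl member, -58.4 kcal/mol, and the methoxycarbonyloxy member, -57.7 kcal/mol, about the same; the oxazol-2-yl member, -55.2 kcal/mol; the trifluoroacetyl member, -51.6 kcal/mol.

Now the transition state itself. How far have C5-C3 and O8-C9 come there? By bond order is meant the Wiberg bond order in the IAO basis, at B3LYP-D3(BJ)/def2-SVP. The two forming bonds have made 25% of their change in bond order on average at the transition state of the oxazol-2-yl member, and the two forming bonds have made 26% of their change in bond order on average at the transition state of the trifluoroacetyl member. The two forming bonds have made 25% of their change in bond order on average at the transition state of the methoxycarbonyloxy member, and the two forming bonds have made 25% of their change in bond order on average at the transition state of the 3-furyl member. The transition state is early in all four members.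

How long is each new bond at that point? For C5-C3, in rising order of the length of C5-C3 at the transition state: the 3-furyl member, 2.21 Å, and the methoxycarbonyloxy member, 2.22 Å, and the oxazol-2-yl member, 2.22 Å, about the same; the trifluoroacetyl member, 2.26 Å. For O8-C9, in rising order of the length of O8-C9 at the transition state: the trifluoroacetyl member, 2.30 Å; the oxazol-2-yl member, 2.40 Å; the methoxycarbonyloxy member, 2.44 Å, and the 3-furyl member, 2.45 Å, about the same.

How evenly do the two new bonds change on the way to the saddle point? In rising order of the synchronicity at the transition state: the 3-furyl member, 0.81, and the methoxycarbonyloxy member, 0.81, and the oxazol-2-yl member, 0.85, about the same; the trifluoroacetyl member, 0.94.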